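Bonds to make and break, read by label off `C/[CH:9]=[CH:2]/O.[H]/N=[CH:3]/[NH2:5]>>C[CH2:9][CH2:2]O.N=[C:3]=[NH:5]`: C9-H3 and C2-H5 form, C3-H3 and N5-H5 break. Sorted by what happens to the bonds, this step stands with steps that start from two molecules, from a public data set, recomputed alike, in which likewise two carbon-hydrogen bonds form, a carbon-hydrogen bond breaks, a hydrogen-nitrogen bond breaks, a carbon-nitrogen single bond becomes a double bond and a carbon-carbon double bond becomes a single bond. For the class it counts which bonds change and which of them share an atom, nothing else in the molecules; no member has more than 10 non-hydrogen atoms.

C2-C9 drops to a single bond, and N5-C3 rises to a double bond. One molecule is an enol, the enol of propanal: C9 and C2 are its alkene carbons, C9 carries the methyl group and one hydrogen, and C2 carries the hydroxyl group and one hydrogen. The other molecule is formamidine. Its C3 carries H3, a double bond to an unlabelled imine nitrogen, and a single bond to N5, the amino nitrogen, which holds H5 and one further hydrogen. Both hydrogens that change partners come from formamidine, H3 off carbon and H5 off nitrogen, and both end up on the enol's two alkene carbons. At the saddle point the reacting atoms form a ring of six atoms, running C9, H3, C3, N5, H5, C2. New in the products: propanol, with C9 and C2 now methylene carbons, C2 bearing the hydroxyl group, and carbodiimide, whose C3 has a double bond to each nitrogen and no hydrogen left.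

Geometries from B3LYP-D3(BJ)/def2-SVP; on them electronic energies in the gas phase, barriers from the separated molecules. This step's barrier reads 61.6 kcal/mol at M06-2X/def2-TZVP and 62.4 kcal/mol at ωB97M-V/def2-TZVP, a move by +0.8 kcal/mol. The class's own record, 62 steps computed alike: a median move of +0.6 kcal/mol, eight of ten from -0.1 kcal/mol to +1.1 kcal/mol: this step lies inside that span. A median move of +0.6 kcal/mol is less than the scatter around it: the allowance counts for more than the median; the barrier at ωB97M-V/def2-TZVP of a next step computed alike is estimated by its barrier at M06-2X/def2-TZVP with the class's median added, give or take 0.7 kcal/mol: the sum lay that near in eight of ten or more of the steps counted. This step's own barriers, 61.6 kcal/mol at M06-2X/def2-TZVP and 62.4 kcal/mol at ωB97M-V/def2-TZVP, differ by 0.8 kcal/mol; with the median added the sum reads 62.2 kcal/mol and misses by 0.2 kcal/mol: within the allowance. This step is itself among the 62 steps counted.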